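How do I read this step from its structures, bond by bond: `O=[S:9]1(=O)[CH2:4][C:8](c2cc(F)cc(F)c2)=[C:3](C(F)(F)F)[CH2:6]1>>O=[S:9]=O.Fc1cc(F)cc([C:8](=[CH2:4])[C:3](C(F)(F)F)=[CH2:6])c1`?

Two bonds have to break, C4-S9 and C6-S9, and both of them join the sulfur atom S9 to a methylene carbon. The step drawn here, read from left to right, is a cheletropic loss of sulfur dioxide from a 3-sulfolene to a diene. On the drawing, no new bond joins two atoms that were unconnected in the reactant. The left side is one molecule, `O=[S:9]1(=O)[CH2:4][C:8](c2cc(F)cc(F)c2)=[C:3](C(F)(F)F)[CH2:6]1`, a five-membered ring made of one sulfur atom and four carbon atoms, with one carbon-carbon double bond in it. The right side is two molecules: sulfur dioxide, `O=[S:9]=O`, and the diene `[CH2:4]=[C:8]([C:3](=[CH2:6])C(F)(F)F)c1cc(F)cc(F)c1`, an open chain of four carbon atoms with two double bonds. S9 and the two oxygen atoms double-bonded to it make up the sulfur dioxide. C4 and C6, each a methylene carbon bound to S9 in the ring, become the two methylene ends of the diene. The new double bonds lie in the carbon chain: C4-C8 rises to a double bond, and C3-C6 rises to a double bond. The ring's double bond is gone: C8-C3 drops to a single bond, and it links the two new double bonds in the diene. C8 carries a difluorophenyl group, with its two fluorine atoms meta to C8 on the benzene ring. C3 carries the trifluoromethyl group.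

For both reaction energies the reactant side's energy is taken off the product side's: a difference between the separate, relaxed molecules of the two sides; everything here is at B3LYP-D3(BJ)/def2-SVP in the gas phase, the geometries and harmonic frequencies too; the class is one in which one molecule becomes two; each species counts as an ideal gas at 1 atm, 298.15 K. This step's reaction energy: 7.2 kcal/mol in electronic energy, -9.1 kcal/mol in free energy; the correction is -16.3 kcal/mol. -14.0 kcal/mol is the entropy term by itself: splitting one molecule into two trades vibration for translation and rotation; zero-point energy and thermal enthalpy make up the other -2.3 kcal/mol of the correction. Over 8,144 computed steps of every class in which one molecule becomes two (up to 24 non-hydrogen atoms), the corrections have their median at -15.1 kcal/mol; -17.1 kcal/mol to -13.3 kcal/mol holds four in five; where no class is known, take 15.1 kcal/mol off the electronic reaction energy and keep a margin of 2.0 kcal/mol. That margin comes from the steps counted, most of which lose a small molecule, and does not hold for every class: many steps that split a molecule take off about 18 kcal/mol. Narrowed to this class (493 counted steps) the median correction is -16.5 kcal/mol and four in five fall between -17.4 kcal/mol and -15.9 kcal/mol; this step's own correction lies inside that range. With the class known, take 16.5 kcal/mol off a further step's electronic reaction energy to get the one in free energy, with a margin of 0.9 kcal/mol, as far as that range reaches from the median; a margin here is on the correction alone, not on the reaction energy's own accuracy. This step by the coarser rule: -7.9 kcal/mol, against -9.1 kcal/mol from the calculation, a gap of 1.2 kcal/mol, inside that rule's margin of 2.0 kcal/mol. With the class's median instead, 7.2 kcal/mol less 16.5 kcal/mol makes -9.3 kcal/mol, 0.2 kcal/mol away from the computed -9.1 kcal/mol, inside the class's margin of 0.9 kcal/mol; the nearer estimate is the class's. With the geometries unchanged, a better level, ωB97M-V/def2-TZVP, gives this step an electronic reaction energy of +15.7 kcal/mol.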